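Which new bond is the shorter one at the transition state of this step? I write the step out before anything else: `CC1(C)CCC[C@]2(C)[C@@H](C=O)C(/[CH:9]=[CH:5]/C(=O)OCc3ccccc3)=CC[C@@H]12.C1[CH:2]=[CH:3][CH:4]=[CH:6]1>>CC1(C)CCC[C@]2(C)[C@@H](C=O)C([C@@H:9]3[C@@H:5](C(=O)OCc4ccccc4)[C@@H:6]4C[C@H:2]3[CH:3]=[CH:4]4)=CC[C@@H]12`. Read left to right, the step is a Diels-Alder reaction.

I go through the labels. In the substrate, C9 and C5 are the two carbons of the side-chain double bond. C5 carries the benzyl ester group. C9 is bonded to a ring carbon of a second double bond, and the neighbouring ring carbon bears the aldehyde group. In the cyclopentadiene, C2, C3, C4 and C6 are the four diene carbons, and a methylene carbon joins C2 to C6.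

Now the bookkeeping. C9-C2 forms. C5-C6 forms. C9-C5 falls to a single bond. C2-C3 and C4-C6 each drop to a single bond. C3-C4 becomes a double bond.

The two ends of the side-chain double bond carry different groups. That gives me my questions. Do the two new bonds have the same length at the transition state? How far has each bond changed there? Which molecule gives up charge? How high does the barrier lie, and where does the step finish? Energies and coordinates were computed with OrbMol v2 (a neural network potential). The potential was fitted to ωB97M-V with def2-TZVPD. A small network trained on related steps at the potential's target DFT level corrected geometries and energies alike.

Lengths come next. C5-C6 at the saddle, 2.21 Å, is longer than C9-C2, 2.13 Å. Beside those I set C9-C2 at 1.56 Å at the product end and C5-C6 at 1.56 Å at the product end.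

Now the bond orders. GFN2-xTB yielded both the charges and the Wiberg bond orders. The new bonds show a C9-C2 bond order of 0.38 at the transition state and a C5-C6 bond order of 0.32. The side-chain double bond shows a C9-C5 bond order of 1.40. Around the diene carbons I find a C2-C3 bond order of 1.43, a C4-C6 bond order of 1.45 and a C3-C4 bond order of 1.42.

I turn to charge. Which molecule gives, and which receives? The cyclopentadiene has given up electron density at the saddle point, and the substrate has taken up electron density at the saddle point.

Now the energy. The zero is the isolated molecules, in gas-phase electronic energy. The calculation gives this step a barrier that comes to 17.1 kcal/mol. And the finish? Computed, the step closes with a -27.1 kcal/mol reaction energy, between the isolated, relaxed molecules of the two sides. A single starting conformer lies behind the barrier. The carbonyl group on the alkene lies under the diene (endo), and the other approach is not told here.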